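Let us read the left-hand structure as drawn, `C[C:7](=[O:9])[C@H:6](CC#N)[Si:5](C)(C)C`. C6 carries a hydrogen, a cyanomethyl group and a trimethylsilyl group, whose silicon is Si5. Its neighbour C7 carries a methyl group and a double bond to the oxygen O9. On the right of the arrow stands `C/[C:7]([O:9][Si:5](C)(C)C)=[CH:6]\CC#N`. There Si5 sits on O9, and C6 keeps its hydrogen and its cyanomethyl group. So one bond forms, Si5-O9, and one breaks, Si5-C6, while C6-C7 rises to a double bond and C7-O9 drops to a single bond. The step drawn here, read from left to right, is a 1,3-shift of a silyl group from carbon to oxygen.

What should we expect from these drawings alone? The forecaster pictured a single transition state with Si5 bridging C6 and O9. It concluded that the path would run in one stage with no intermediate on the way. The forecaster assumed a strong attraction of silicon for oxygen. It reasoned that O9 could reach Si5 while Si5-C6 was still intact, and that Si5-O9 would change before Si5-C6. The forecaster judged the geometry to be roughly symmetric between C6 and O9. It expected a central transition state, near the middle of the path. The forecaster reasoned that the height of the barrier would come from the cyclic transition state and from breaking a fairly strong carbon-silicon bond, and it guessed a figure for that barrier.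

Now we walk the path, starting from the reactant end. What follows is electronic energy at B3LYP-D3(BJ)/def2-SVP in the gas phase wherever nothing else is named, with each barrier counted from the minimum at the reactant end of the path. Bond orders are Wiberg bond orders in the IAO basis. We keep our eyes on Si5 and its two neighbours, O9 and C6: at 25% of the stretch of the path in which the bonds change the electronic energy at B3LYP-D3(BJ)/def2-SVP in the gas phase is 21.5 kcal/mol above the minimum at the reactant end of the path, with Si5-O9 at 2.26 Å (bond order 0.17), Si5-C6 at 2.08 Å (0.67).

Where does the transition state lie? The transition state comes at 53% of the stretch of the path in which the bonds change. The blind forecast that the transition state would be central holds: the two forming and breaking bonds have made 55% of their change in bond order at the transition state, on average: by that measure (under 40% early, over 60% late) it is central; where it lies on the way, in per cent of the stretch, is another measure.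

How high is the pass? From the calculation we write down a barrier in electronic energy above the minimum at the reactant end of the path at ωB97M-V/def2-TZVP//B3LYP-D3(BJ)/def2-SVP in the gas phase that comes to 28.0 kcal/mol. Beside it stands a barrier in electronic energy above the minimum at the reactant end of the path at B3LYP-D3(BJ)/def2-SVP in the gas phase that comes to 31.3 kcal/mol. The blind forecast of 32.0 kcal/mol for the barrier in electronic energy above the minimum at the reactant end of the path at B3LYP-D3(BJ)/def2-SVP in the gas phase came out 0.7 kcal/mol too high, which counts as a hit.

Which of the two silicon bonds changes when? Si5-O9 reaches half of its change at 51% of the stretch of the path in which the bonds change, and Si5-C6 reaches half of its change at 50% of that stretch. Si5-C6 and Si5-O9 are about equally far along at the transition state. Turning to the sequence, the blind forecast that Si5-O9 would change before Si5-C6 along the path stays open: the calculation does not settle it.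

How many stages does the path have? The forecast that the path would run in one stage holds: the path runs in one stage.

Next we look again at Si5, O9 and C6: at 77% of the stretch of the path in which the bonds change the electronic energy at B3LYP-D3(BJ)/def2-SVP in the gas phase is 23.8 kcal/mol above the minimum at the reactant end of the path, with Si5-O9 at 1.83 Å (bond order 0.60), Si5-C6 at 2.56 Å (0.10). At 77% of that stretch the path is not yet at its end: the energy there lies 32.2 kcal/mol above the minimum at the product end of the path. The calculation gives a reaction energy of -8.4 kcal/mol in electronic energy between the minima at the two ends of the path at B3LYP-D3(BJ)/def2-SVP in the gas phase.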